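`Cl[C:9]([CH:5]=[C:3]=[O:10])=[O:7].C[C:8](c1cccc([N+](=O)[O-])c1)=[O:2]`

Which bonds are new and which are gone when the two molecules on the left of this step become the one molecule on its right? On the left, C9 of `Cl[C:9]([CH:5]=[C:3]=[O:10])=[O:7]` carries a chlorine atom and a double bond to O7, and its neighbour C5 carries one hydrogen and a double bond to C3, which is also double-bonded to O10. In `C[C:8](c1cccc([N+](=O)[O-])c1)=[O:2]`, C8 carries a methyl group, a phenyl ring with a nitro group in the meta position, and a double bond to O2. On the right stands `C[C@:8]1(c2cccc([N+](=O)[O-])c2)[O:7][C:9](Cl)=[CH:5][C:3](=[O:10])[O:2]1`. The step drawn here, read from left to right, is a [4+2] cycloaddition of an alpha-oxoketene with a carbonyl compound to a 1,3-dioxin-4-one.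

The left-hand molecule with the chlorine atom is a ketene whose C5 end bears an acid chloride group. Its partner is an aryl methyl ketone. The product has a single new ring of six atoms. Two bonds form in the same step: O7-C8 and C3-O2. C8-O2 drops to a single bond. O7-C9 drops to a single bond. C5-C3 drops to a single bond. C9-C5 rises to a double bond. On the product side, C8 is a ketal carbon: it bears O7, O2, the methyl group and the aryl ring, four different groups, and it is drawn with one configuration. C3 is the carbonyl carbon of a cyclic ester, with O2 as its ring oxygen. The chlorine atom stands on C9, which is bonded to O7 in the ring.

Reaction energies are differences between the separate, relaxed molecules of the two sides; the comparison is of electronic energies in the gas phase; the geometries come from B3LYP-D3(BJ)/def2-SVP and stay the same at both levels. For this step the calculation gives a reaction energy of -8.9 kcal/mol at B3LYP/def2-SVP and of -17.1 kcal/mol at B3LYP-D3(BJ)/def2-SVP; the shift is -8.2 kcal/mol. In this class, with 473 steps counted, the shift has a median of -6.1 kcal/mol, eight of ten from -7.6 kcal/mol to -4.3 kcal/mol; this step is among those counted and lies under that span. As to a further step of the class, take 6.1 kcal/mol off the value at B3LYP/def2-SVP, and the result estimates its reaction energy at B3LYP-D3(BJ)/def2-SVP, give or take 1.8 kcal/mol (how far the span above reaches from its median); that margin is on the change of level alone. Worked on this step, -8.9 kcal/mol less 6.1 kcal/mol makes -15.0 kcal/mol; at B3LYP-D3(BJ)/def2-SVP the calculation gives -17.1 kcal/mol; the difference, 2.1 kcal/mol, is outside the margin.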